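A: On seeing `N1(CCN(CC1)C)c1nc(c(Br)[c:7]([Cl:2])n1)NC(C)C.c1(cc[c:8]([O-:3])cc1)F>>C1N(c2nc(c(Br)[c:7]([O:3][c:8]3ccc(cc3)F)n2)NC(C)C)CCN(C1)C.[Cl-:2]`, the forecaster thought of a ring with little capacity to hold extra charge.

B: Which groups did it look at?

A: It reasoned that the isopropylamino and piperazinyl groups push electron density into the pyrimidine. It argued that this offsets much of the activation from the two ring nitrogens.

B: And the attacking partner?

A: The forecaster judged the phenoxide a delocalized, fairly weak nucleophile. It reasoned that the para fluorine would change this little. It expected the anion to give up much of its attraction to the substrate on reaching C7.

B: What did that mean for the barrier?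

A: The forecaster concluded that this loss, with a weak nucleophile on such a ring, should shape the barrier.

B: And the two bonds at the saddle point?

A: The forecaster pictured C7 close to tetrahedral there, with O3 substantially bonded. It expected C7-Cl2 to be clearly lengthened, since the deactivated ring should push charge onto the departing chloride as the oxygen arrives.

B: What does the drawing itself give us?

A: As drawn, the step is an attack by an anion at a halogen-bearing aromatic carbon. The substrate has a six-membered ring with two nitrogens. Its carbons bear chlorine, bromine, an isopropylamino group and a methylpiperazinyl group. The bromine sits on the ring carbon next to C7. O3 carries the negative charge of the 4-fluorophenoxide. C7-O3 forms and C7-Cl2 breaks. In the product, C7 bears O3, and chloride stands alone as an anion.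

B: Then to the numbers. What is the setting?

A: Gas-phase electronic energy is meant, counted from the partners' complex, if nothing else is said. Coordinates and energies were computed with OrbMol v2 (a neural network potential).

B: How high is the climb?

A: The computation yields a 9.6 kcal/mol barrier. The blind forecast of 20.0 kcal/mol for the barrier came out 10.4 kcal/mol too high. A single initial conformer underlies the barrier.

B: And the energy of the whole step?

A: Next comes a -30.2 kcal/mol reaction energy, from start to end of the path, with the products together as one complex.

B: What do the bonds look like at the saddle point?

A: GFN2-xTB provided charges and Wiberg bond orders. The saddle point carries C7-O3 with a bond order of 0.42 at the transition state, C7-Cl2 with a bond order of 0.90 and C8-O3 with a bond order of 1.21.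

B: Now the lengths, with the new bond to oxygen.

A: The product shows C7-O3 measuring 1.36 Å at the path's product end, and the saddle point shows C7-O3 measuring 1.84 Å at the transition state. The forecast of 1.87 Å for C7-O3 proved 0.03 Å too long.

B: And the bond to chlorine?

A: The reactant has C7-Cl2 of length 1.73 Å at the path's reactant end, and the saddle point has C7-Cl2 of length 1.78 Å at the saddle point. The forecast of 2.10 Å for C7-Cl2 turned out 0.32 Å too long. The potential aims to copy ωB97M-V with def2-TZVPD. To agree with DFT on similar steps, the energy of the saddle point was lowered by three tenths of a kcal/mol.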